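`c1c(Cl)cc2c(c1)c(ccn2)-n1nnc(c1)[O:4][C@H:6]1[O:2][CH2:1][CH2:3][CH2:7][CH2:5]1`

How high is the barrier in this molecule? On the board we draw a chloroquinoline whose triazole carries O4, and O4 is bonded to C6 of a saturated ring that contains O2: `c1c(Cl)cc2c(c1)c(ccn2)-n1nnc(c1)[O:4][C@H:6]1[O:2][CH2:1][CH2:3][CH2:7][CH2:5]1`. The moving part runs C6-C5-C7-C3-C1-O2, around the ring, and O2 is bonded back to C6. What happens here is a tetrahydropyran ring passing out of its chair. In the chair, O4 on C6 is equatorial. The two minima are a chair and a twist-boat. Both geometries and energies come from a neural network potential named OrbMol v2. We note that C5, C7, C3 and C1 carry only hydrogens, while C6 carries both O2 and O4.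

The forecaster began from the ordinary cost of leaving a chair, taking the ring as a saturated ether. Its shorter carbon-oxygen bonds were thought to pucker it a little more than a cyclohexane, while O2, carrying no hydrogen, was thought to remove some eclipsing. The forecaster then turned to the acetal carbon C6 and judged that O4, in its starting position, missed the favourable overlap between a ring oxygen lone pair and the antibonding orbital of the C6-O4 bond. Twisting was expected to swing that bond towards a pseudo-axial direction and win back part of this stabilisation, easing both the end point and the barrier a little. The electron-poor triazole on O4 was taken to strengthen the effect, since it made that antibonding orbital a better acceptor. The triazole and the chloroquinoline were otherwise treated as distant spectators, and the four hydrogen-bearing ring carbons were given no added penalty. The forecaster finally committed to a barrier just under the plain-ring figure and a twist-boat a little below its plain-ring height.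

The potential was trained to match ωB97M-V with def2-TZVPD. We now put the calculated values on the board beside that forecast. The scale is gas-phase electronic energy, from the starting minimum. We write up a 7.6 kcal/mol barrier. The path was traced from a single starting conformer. The guess for the barrier, 9.6 kcal/mol, came out 2.0 kcal/mol too high. The step ends 3.7 kcal/mol above its start. For end minus start the forecast came to 4.6 kcal/mol, 0.9 kcal/mol too high. We also note a return barrier of 3.9 kcal/mol. The ring's puckering amplitude reads 0.55 Å at the saddle point, against 0.57 Å in the chair and 0.73 Å in the twist-boat. Other ways out of this chair, and the other chair, were not computed.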